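What sits on the reacting atoms, as drawn? The step is `c1coc(/[C:3]([CH3:9])=[CH:7]/[CH:8]=[O:6])c1>>c1coc([C:3](=[CH2:9])/[CH:7]=[CH:8]\[OH:6])c1`. C3 bears a furan ring and the methyl carbon C9, and a double bond joins C3 to C7. C7 is bonded to C8, the aldehyde carbon, and O6 is the oxygen on C8. What has to change? H9 moves from C9 to O6, so the H9-O6 bond forms and the H9-C9 bond breaks. C9-C3 rises to a double bond and C7-C8 rises to a double bond, while C3-C7 drops to a single bond and C8-O6 drops to a single bond.

As drawn, from left to right, this step is a [1,5] sigmatropic shift of hydrogen from a methyl group, cis to the carbonyl group, to the oxygen of an enone or enal, giving a dienol.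

What could be weighed from the drawing alone? The forecaster mistook the carbon-hydrogen bond of the methyl group for a strong and unactivated one, though it is allylic and so activated, and reasoned that the hydrogen had to move a long way between its two ends. Against that, the furan ring should stabilise the transition state modestly through delocalization, and the new oxygen-hydrogen bond should ease the transfer. And the balance of the step? The forecaster reasoned that the product traded a carbonyl double bond and a methyl carbon-hydrogen bond for a weaker carbon-carbon double bond and an oxygen-hydrogen bond. It thought that an enol should stand above its carbonyl tautomer, and that conjugation with the furan ring would offset only part of this. The forecaster expected the step to run uphill.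

A sceptic now asks what any number here would mean. Unless something else is named, an energy here is an electronic energy at ωB97M-V/def2-TZVP on geometries from B3LYP-D3(BJ)/def2-SVP in the gas phase and a barrier is counted from the reactant at its lowest located minimum.

How high is the saddle point on those terms? The calculation finds a barrier of 29.6 kcal/mol in electronic energy above the reactant at its lowest located minimum at ωB97M-V/def2-TZVP//B3LYP-D3(BJ)/def2-SVP in the gas phase. The blind forecast of 34.0 kcal/mol for the barrier in electronic energy above the reactant at its lowest located minimum at ωB97M-V/def2-TZVP//B3LYP-D3(BJ)/def2-SVP in the gas phase turned out 4.4 kcal/mol too high.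

Does the height depend on where the count starts? The other starting point on offer gives a barrier of 29.7 kcal/mol in electronic energy above the minimum at the reactant end of the path at ωB97M-V/def2-TZVP//B3LYP-D3(BJ)/def2-SVP in the gas phase.

What happens when the structures stay put and the energy method changes? Keeping the structures of the saddle point and of the minima on both sides as B3LYP-D3(BJ)/def2-SVP gave them, the barrier in electronic energy above the reactant at its lowest located minimum in the gas phase is 27.8 kcal/mol at B3LYP-D3(BJ)/def2-SVP, 30.3 kcal/mol at ωB97X-D/6-311+G(d,p), 29.6 kcal/mol at ωB97X-D/def2-SVP and 29.6 kcal/mol at ωB97M-V/def2-TZVP.

How far do two of those levels stand from the one that made the geometries? Set against B3LYP-D3(BJ)/def2-SVP, ωB97X-D/6-311+G(d,p)//B3LYP-D3(BJ)/def2-SVP raises the barrier, counted from the reactant at its lowest located minimum, by 2.5 kcal/mol; both barriers are in electronic energy in the gas phase. Set against B3LYP-D3(BJ)/def2-SVP, ωB97X-D/def2-SVP//B3LYP-D3(BJ)/def2-SVP raises the barrier, counted from the reactant at its lowest located minimum, by 1.8 kcal/mol; both barriers are in electronic energy in the gas phase.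

Where does the step lead? The path has a reaction energy that comes to 11.4 kcal/mol in electronic energy between the minima at the two ends of the path at ωB97M-V/def2-TZVP//B3LYP-D3(BJ)/def2-SVP in the gas phase. The step also shows a reaction energy that comes to 13.5 kcal/mol in electronic energy between the minima at the two ends of the path at B3LYP-D3(BJ)/def2-SVP in the gas phase. The calculation adds a reaction energy that comes to 11.8 kcal/mol in electronic energy between the reactant and the product, each at its lowest located minimum at ωB97M-V/def2-TZVP//B3LYP-D3(BJ)/def2-SVP in the gas phase. The blind forecast of 10.0 kcal/mol for the reaction energy in electronic energy between the reactant and the product, each at its lowest located minimum at ωB97M-V/def2-TZVP//B3LYP-D3(BJ)/def2-SVP in the gas phase turned out 1.8 kcal/mol too low, which counts as a hit.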